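`C[Si:7](C)(C)[CH2:1][C:9](C1CC1)=[O:4]>>C[Si:7](C)(C)[O:4][C:9](C1CC1)=[CH2:1]`

`CO[C:9](=[O:4])[CH2:1][Si:7](C)(C)C>>CO[C:9]([O:4][Si:7](C)(C)C)=[CH2:1]`

The two reactions drawn here belong to one class: read from left to right, each is a 1,3-shift of a silyl group from carbon to oxygen.

One swap separates the two structures: the group on C9 is a cyclopropyl ring in the cyclopropyl member and a methoxy group in the methoxy member. The ring has three carbons and is attached through one of them. The cyclopropyl member starts as a ketone: C9 is the carbonyl carbon, double-bonded to O4, with the ring on one side and the methylene carbon C1 on the other. The methoxy member starts as a methyl ester with the same carbonyl carbon and the same methylene. In both, C1 carries a trimethylsilyl group through Si7.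

Bond changes, the same for both: Si7-O4 forms and Si7-C1 breaks. C9-O4 drops to a single bond, and C1-C9 rises to a double bond.

Where the swapped group sits: directly on C9, the central atom of the C1-C9-O4 chain. C9 is bonded to both of those atoms, so the group stands next to the two atoms that exchange Si7.

Products: the cyclopropyl member gives a silyl enol ether, and the methoxy member gives a silyl ketene acetal. Each has a terminal methylene at C1 and the trimethylsilyl group on O4.

Both levels are asked on one set of geometries, optimised at B3LYP-D3(BJ)/def2-SVP; no lower barrier is named where the two lie within 1.0 kcal/mol; the zero of both barriers is the reactant at its lowest located minimum; the kind of energy and the medium stay the same throughout: electronic energy, in the gas phase.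

The barriers at B3LYP-D3(BJ)/def2-SVP are 34.1 kcal/mol for the cyclopropyl member and 40.7 kcal/mol for the methoxy member; the gap is 6.6 kcal/mol, and the lower barrier is the cyclopropyl member's.

At B3LYP-D3(BJ)/def2-TZVP the barrier is 32.9 kcal/mol for the cyclopropyl member and 39.1 kcal/mol for the methoxy member; the gap is 6.2 kcal/mol, and the lower barrier is the cyclopropyl member's.

The barriers move by -1.2 kcal/mol for the cyclopropyl member and by -1.6 kcal/mol for the methoxy member between B3LYP-D3(BJ)/def2-SVP and B3LYP-D3(BJ)/def2-TZVP; with its sign, as the methoxy member's barrier less the cyclopropyl member's, the gap reads +6.6 kcal/mol and then +6.2 kcal/mol: a move of 0.4 kcal/mol.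

Among 196 counted pairs that 185 reactions of the class form, the same change of level moves a barrier by 1.6 kcal/mol in the median and a pair's gap by 0.4 kcal/mol, sizes without sign; eight of ten gaps move by 0.7 kcal/mol or less; among the 127 pairs with a called gap at B3LYP-D3(BJ)/def2-SVP the order is the same at B3LYP-D3(BJ)/def2-TZVP for 115, the other way round for none and too close to call for 12; this pair is among those counted.

If a further pair of this class is in question, carry the gap over from B3LYP-D3(BJ)/def2-SVP to B3LYP-D3(BJ)/def2-TZVP unchanged and allow 0.7 kcal/mol, which covers eight cases of ten; the barriers themselves move at least twice as far: 1.6 kcal/mol in the median against 0.4 kcal/mol; these numbers are on the change of level alone, not on how true either level is.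

For this pair the gap's move is 0.4 kcal/mol: within the 0.7 kcal/mol of eight in ten; the cyclopropyl member has the lower barrier at B3LYP-D3(BJ)/def2-SVP and at B3LYP-D3(BJ)/def2-TZVP alike: the order holds.

How often such an estimate holds was counted on some computed cases of the class; for further cases it may hold less often.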